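Student: For this step, `C1[C@@H](O)[C@H](O)[CH:3]=[CH:1][C:7]1OCc1cccc(c1)F.[CH:5](=[CH2:2])S(=O)(=O)c1ccccc1>>O[C@H]1[C@H](O)C[C@@:7]([CH2:2][CH:5]S(c2ccccc2)(=O)=O)([CH:1]=[CH:3]1)OCc1cccc(F)c1`, what is the barrier, and how long is the forming bond at the transition state?

Tutor: Let us begin where a forecaster would, with the structures alone. The forecaster thought that the substrate was a ring allyl radical spread over C7, C1 and C3, with an oxygen on C7. As drawn, the step is an attack of a carbon radical on an alkene bearing an acceptor group. As drawn, one bond forms, C7-C2. In the product, C5 is the radical carbon next to the sulfonyl group, and C3-C1 is a double bond in the ring.

Now take the barrier as the forecaster did, one factor at a time. It reasoned that the allyl delocalisation would be lost on addition, which should make the radical sluggish and the step only modestly exothermic. The forecaster expected a barrier much higher than for a simple alkyl radical on that account. Against this, the forecaster argued that the oxygen lone pair would make C7 electron-rich and that the sulfonyl group would make the alkene a good acceptor. That polar match should let charge flow from the radical to the alkene and lower the barrier. The sulfonyl group should also give some stabilisation to the developing radical on C5. The ring and the alkoxy group at C7 should cost a little in the approach. Some binding between the two partners should be lost at the saddle point, and that loss would add to the barrier. The forecaster concluded that these factors would balance at one value of the barrier.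

The forming bond came next in its thinking. The forecaster reasoned that a stabilised radical and a step not strongly downhill should give a transition state neither very early nor very late. It expected the forming C7-C2 bond to be somewhat shorter than in additions of highly reactive radicals.

Now we can turn to the calculation. The energies and coordinates stem from OrbMol v2, which is a neural network potential. The scale is gas-phase electronic energy, from the complex of the two partners.

For this step the calculation returns a barrier of 15.8 kcal/mol. The blind guess of 13.0 kcal/mol for the barrier proved 2.8 kcal/mol too low. Next comes a reaction energy that comes to -0.9 kcal/mol between the path's two minima. Just one starting arrangement and conformer of the partners was followed.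

Then we look at the bonds around the reacting carbons. The sulfone's alkene bond has C2-C5 of length 1.32 Å in the path's first minimum, C2-C5 at 1.37 Å at the saddle and C2-C5 at 1.48 Å at the path's end. In the ring, the optimised structures have C1-C7 of length 1.38 Å at the path's start, C1-C7 at 1.46 Å at the saddle point and C1-C7 at 1.51 Å at the product end. The neighbouring ring bond shows a C3-C1 separation of 1.39 Å at the path's reactant end, C3-C1 at 1.34 Å at the saddle and C3-C1 at 1.33 Å at the product end of the path.

That leaves your second question, the new bond, where the computed structures have C7-C2 of length 1.56 Å at the product end of the path and C7-C2 at 2.11 Å in the transition state. The forecast of 2.25 Å for C7-C2 ended up 0.14 Å too long. The potential was built to copy ωB97M-V in def2-TZVPD.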